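`C[Si](C)(C)/[C:9]([CH3:8])=[CH:1]/[CH:2]=[O:7]`

Two bonds concern us on this board, H8-C8 and H8-O7, and the whole step as drawn is `C[Si](C)(C)/[C:9]([CH3:8])=[CH:1]/[CH:2]=[O:7]>>C[Si](C)(C)[C:9](=[CH2:8])/[CH:1]=[CH:2]\[OH:7]`. H8-C8 breaks, and H8-O7 forms. H8 starts on the methyl carbon C8, and C9, which carries C8, also carries the trimethylsilyl group. Let us follow the chain from there: C8, C9, C1, C2, O7, with the carbonyl oxygen O7 at its end. The other bonds of that chain change in the drawing as well. C8-C9 rises to a double bond, C9-C1 drops to a single bond, C1-C2 rises to a double bond, and C2-O7 drops to a single bond. The step drawn here, read from left to right, is a [1,5] sigmatropic shift of hydrogen from a methyl group, cis to the carbonyl group, to the oxygen of an enone or enal, giving a dienol.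

With the structures in front of us, a few questions stand open. How high is the saddle point between these two minima? Does that height stay put when we change the level of theory on the same structures? And once the former H8 sits on O7, where does the dienol lie against the starting enal?

We need a convention here: what follows is electronic energy at ωB97M-V/def2-TZVP on geometries from B3LYP-D3(BJ)/def2-SVP in the gas phase, with each barrier counted from the reactant at its lowest located minimum, wherever nothing else is named. The climb to the saddle point comes out as a barrier of 30.6 kcal/mol above the reactant at its lowest located minimum, in electronic energy at ωB97M-V/def2-TZVP//B3LYP-D3(BJ)/def2-SVP in the gas phase.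

That is one figure for one saddle point. Keeping the structures of the saddle point and of the minima on both sides as B3LYP-D3(BJ)/def2-SVP gave them, the barrier in electronic energy above the reactant at its lowest located minimum in the gas phase is 27.8 kcal/mol at B3LYP-D3(BJ)/def2-SVP, 31.4 kcal/mol at B3LYP-D3(BJ)/6-31G(d), 26.3 kcal/mol at PBE0-D3(BJ)/def2-TZVP and 30.6 kcal/mol at ωB97M-V/def2-TZVP.

How far does each move from the level that supplied the geometries? On one side, with B3LYP-D3(BJ)/def2-SVP as the reference, B3LYP-D3(BJ)/6-31G(d)//B3LYP-D3(BJ)/def2-SVP gives a barrier, counted from the reactant at its lowest located minimum, that is 3.6 kcal/mol higher, in electronic energy in the gas phase. On the other side, with B3LYP-D3(BJ)/def2-SVP as the reference, PBE0-D3(BJ)/def2-TZVP//B3LYP-D3(BJ)/def2-SVP gives a barrier, counted from the reactant at its lowest located minimum, that is 1.5 kcal/mol lower, in electronic energy in the gas phase.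

Now to where the step leads, with the former H8 on O7. The path has a reaction energy of 8.1 kcal/mol between the minima at the two ends of the path, in electronic energy at ωB97M-V/def2-TZVP//B3LYP-D3(BJ)/def2-SVP in the gas phase. The same path also has a reaction energy of 9.5 kcal/mol between the minima at the two ends of the path, in electronic energy at B3LYP-D3(BJ)/def2-SVP in the gas phase.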